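`C[N+:3]([B-:2](F)(F)[CH2:6][C:9](C(F)(F)F)=[CH2:5])=[CH2:4]`

One group differs between these two molecules: the trifluoromethyl group on C9 of `C[N+:3]([B-:2](F)(F)[CH2:6][C:9](C(F)(F)F)=[CH2:5])=[CH2:4]` stands as a 2-furyl group on C9 of `C[N+:3]([B-:2](F)(F)[CH2:6][C:9](c1ccco1)=[CH2:5])=[CH2:4]`. Everything else in the drawings is shared. B2 carries two fluorines and is bonded to C6 and to N3. N3 carries a methyl group and a double bond to C4, with the formal positive charge on N3 and the formal negative charge on B2. C6 is bonded to C9, and C9 has a double bond to C5.

The reaction, drawn for the trifluoromethyl member, is `C[N+:3]([B-:2](F)(F)[CH2:6][C:9](C(F)(F)F)=[CH2:5])=[CH2:4]>>C[N:3]([B:2](F)F)[CH2:4][CH2:5][C:9](C(F)(F)F)=[CH2:6]`. C5-C4 forms and C6-B2 breaks in the same step, while N3-C4 and C5-C9 each drop to a single bond and C9-C6 rises to a double bond. Where does the varied group stand relative to all this? On C9, an atom that belongs to neither of those two bonds and is bonded to both C5 and C6.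

What has to be known before anything is said about the group? Whether the swap touches the barrier at all, and by how much; then whether it shows at the forming bond, at the breaking bond, or at both.

For the energies in what follows, unless something else is named, an energy here is an electronic energy at ωB97M-V/def2-TZVP on geometries from B3LYP-D3(BJ)/def2-SVP in the gas phase and a barrier is counted from the reactant at its lowest located minimum. Across the swap, going from the 2-furyl member to the trifluoromethyl member raises the barrier in electronic energy above the reactant at its lowest located minimum at ωB97M-V/def2-TZVP//B3LYP-D3(BJ)/def2-SVP in the gas phase by 6.6 kcal/mol, from 7.0 kcal/mol to 13.6 kcal/mol.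

The next thing to know is what each transition state looks like. Take the forming bond. How long is C5-C4 at each saddle point? C5-C4 at the transition state of the 2-furyl member, 2.14 Å, and that bond at the transition state of the trifluoromethyl member, 2.12 Å, are about the same. Then the breaking bond, on the carbon next to C9. What distance does C6-B2 have? C6-B2 at the transition state of the 2-furyl member, 1.74 Å, is shorter than that bond at the transition state of the trifluoromethyl member, 1.83 Å.

Distances are one measure, and the next needs a definition: bond orders are Wiberg bond orders in the IAO basis, at B3LYP-D3(BJ)/def2-SVP. How far have the two bonds come, taken as a pair? The mean share of their change in bond order that the two forming and breaking bonds have made at the transition state of the 2-furyl member, 29%, is smaller than that at the transition state of the trifluoromethyl member, 38%. Which of the two has gone further in the 2-furyl member? C5-C4 is further along than C6-B2 at the transition state of the 2-furyl member. How evenly do they change? The synchronicity at the transition state of the trifluoromethyl member, 0.89, is larger than that at the transition state of the 2-furyl member, 0.66. Where on the path does the saddle point lie? The transition state is early in both members.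

One end of the path remains to be checked, the product. The reaction energy in electronic energy between the reactant and the product, each at its lowest located minimum at ωB97M-V/def2-TZVP//B3LYP-D3(BJ)/def2-SVP in the gas phase for the 2-furyl member, -24.0 kcal/mol, is lower than that for the trifluoromethyl member, -22.1 kcal/mol.

Which distance at the transition state goes with the barrier in this pair?

In this pair the lower barrier in electronic energy above the reactant at its lowest located minimum at ωB97M-V/def2-TZVP//B3LYP-D3(BJ)/def2-SVP in the gas phase goes with the shorter C6-B2 distance at the transition state.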